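Here is the step on the board: `C(C[N:8](C)Cc1cc(ccc1)C)Cn1c2ccccc2oc1=O.[Br:2][CH2:6]C=C>>C=C[CH2:6][N@@+:8](C)(CCCn1c(=O)oc2ccccc21)Cc1cccc(C)c1.[Br-:2]`. What sits on the reacting atoms? N8 carries a methyl group, a benzyl group with a methyl on its ring, and a propyl chain bonded to the nitrogen of a fused ring system. C6 is a methylene carbon bonded to Br2 and to a vinyl group. Which bonds change? N8-C6 forms and C6-Br2 breaks. In the product N8 bears four carbon groups and a formal positive charge, and bromide stands as a separate anion. As drawn, the step is an SN2 attack on an alkyl halide by a tertiary amine.

What would you have guessed from these structures alone? The forecaster reasoned that two neutral molecules must become an ion pair here, with nothing to ease the growing charge. The forecaster reasoned that the good leaving group, the neighbouring vinyl group and the strong amine nucleophile should all ease the step. It also argued that contact between the large substrate and the departing bromide should lower the transition state further. It judged that the cost of separating charge should keep the barrier positive. The forecaster expected the transition state to have a clearly stretched carbon-bromine bond and a new nitrogen-carbon bond clearly longer than its final length.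

So what does the transition state look like? The computed structure shows lengths of 1.97 Å for N8-C6 and 2.62 Å for C6-Br2 at the saddle point, with N8-C6-Br2 at 159° at the saddle point. For the forming bond, the blind forecast of 2.10 Å for N8-C6 at the transition state proved 0.13 Å too long. The guess of 2.50 Å for C6-Br2 proved 0.12 Å too short. Set beside these lengths, the calculation yields C6-Br2 at 1.96 Å at the path's start and an N8-C6 distance of 1.53 Å at the end of the path.

How much bonding is there at the saddle point? Here, Wiberg bond orders and charges stem from GFN2-xTB. The two bonds carry an N8-C6 bond order of 0.37 at the transition state and a C6-Br2 bond order of 0.41.

What is the barrier, then? The energies and geometries were taken from a neural network potential named OrbMol v2. For the energy, gas-phase electronic energy is meant, measured from the isolated molecules, save where noted. The climb comes out as a 22.8 kcal/mol barrier. The blind guess of 11.0 kcal/mol for the barrier ended up 11.8 kcal/mol too low. The path began from one initial conformer. The potential aims to copy ωB97M-V/def2-TZVPD.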